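Which groups sit at the reacting atoms? The step as drawn is `[N-:1]=[N+:9]=[O:3].COC(=O)CC[C:5]#[CH:7]>>COC(=O)CC[c:5]1[n:1][n:9][o:3][cH:7]1`. As drawn, from left to right, this step is a 1,3-dipolar cycloaddition of nitrous oxide to an alkyne.

What sits on the alkyne? C5, the inner carbon of the triple bond, bears a chain of two methylene groups that ends in the methyl ester group. C7, the terminal carbon, bears one hydrogen. The ester group stands on neither reacting carbon directly.

What sits on the other partner? Nitrous oxide is a chain of three atoms with nothing else attached: N1 at one end, O3 at the other, N9 between them. N1 carries the formal negative charge, N9 the formal positive charge, and N9 is drawn with a double bond to each neighbour.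

Which bonds change? Two bonds form: O3-C7 joins the oxygen end of nitrous oxide to the hydrogen-bearing carbon, and N1-C5 joins the nitrogen end to the carbon with the chain. O3-N9 drops to a single bond. C7-C5, a triple bond in the alkyne, becomes a bond of the new ring.

What is new in the product? A five-membered ring of C5, N1, N9, O3 and C7 now stands where the two open partners were. C5 bears N1 and the chain, C7 bears O3 and its hydrogen, and the formal charges on N1 and N9 are gone.

In this class two molecules meet at the saddle point; level, geometries and harmonic frequencies: B3LYP-D3(BJ)/def2-SVP; ideal gases, 298.15 K, 1 atm each; barriers count from the separated molecules. To the electronic barrier are added the changes in zero-point energy and thermal enthalpy and the entropy term, which is minus the temperature times the change in entropy. This step's correction, +11.6 kcal/mol, is the barrier in free energy, 34.8 kcal/mol, less the electronic barrier, 23.2 kcal/mol. At the saddle point the two partners travel and tumble as one body; the free motion that is lost shows in the entropy term, +11.4 kcal/mol by itself.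

The class is counted over 119 steps: their median correction is +11.0 kcal/mol, and four in five of them fall between +10.5 kcal/mol and +12.3 kcal/mol; the step told here lies inside that range. For a further step of the class: its electronic barrier plus 11.0 kcal/mol, margin 1.3 kcal/mol: enough in at least four of five counted steps. Applied here the rule yields 34.2 kcal/mol, the calculation 34.8 kcal/mol; that leaves 0.6 kcal/mol, which is inside the margin.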